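Start with the bonds you have to make and break in `C1C[N+:9]([O-:6])=[CH:5]C1.CN(C)[C:1]#[N:7]>>CN(C)[C:1]1=[N:7][C@@H:5]2CCC[N:9]2[O:6]1`. As drawn, from left to right, this step is a 1,3-dipolar cycloaddition of a nitrone to a nitrile. Two bonds form, C5-N7 and O6-C1. No bond breaks outright, but you can see drawn bond orders change as well. C5-N9 drops to a single bond. N7-C1 is a triple bond on the left and a double bond on the right.

Now read the partners atom by atom. In `[O-:6][N+:9]1=[CH:5]CCC1` the atoms N9 and C5 belong to a five-membered ring, N9 carries the formal positive charge and its neighbour O6 the formal negative one. In `CN(C)[C:1]#[N:7]` the carbon C1 holds the dimethylamino group and N7 is the terminal nitrogen. On the right, in `CN(C)[C:1]1=[N:7][C@@H:5]2CCC[N:9]2[O:6]1`, those formal charges are gone, and C5 and N9 are shared by two five-membered rings: the old one and a new ring of C1, N7, C5, N9 and O6. So O6 ends up on C1 and N7 ends up on C5, and C1 keeps its dimethylamino group.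

The drawing leaves open how the path runs, and the calculation takes over from here. What follows is electronic energy at B3LYP-D3(BJ)/def2-SVP in the gas phase wherever nothing else is named, with each barrier counted from the complex of the two partners. By bond order is meant the Wiberg bond order in the IAO basis, by charge the IAO charge.

Take C5 and N7, then O6 and C1: at 2% of the stretch of the path in which the bonds change the electronic energy at B3LYP-D3(BJ)/def2-SVP in the gas phase is 6.5 kcal/mol above the complex of the two partners, with C5-N7 at 2.56 Å (bond order 0.05), O6-C1 at 2.55 Å (0.06). Where does the transition state lie? The transition state comes at 52% of the stretch of the path in which the bonds change. Look at the same two pairs of atoms there: at 52% of the stretch of the path in which the bonds change the electronic energy at B3LYP-D3(BJ)/def2-SVP in the gas phase is 16.6 kcal/mol above the complex of the two partners, with C5-N7 at 2.06 Å (bond order 0.36), O6-C1 at 1.96 Å (0.37).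

How high is that saddle point? The calculation gives a barrier of 16.6 kcal/mol in electronic energy above the complex of the two partners at B3LYP-D3(BJ)/def2-SVP in the gas phase. Beside it stands a barrier of 17.0 kcal/mol in electronic energy above the complex of the two partners at ωB97M-V/def2-TZVP//B3LYP-D3(BJ)/def2-SVP in the gas phase.

How far have the bond changes come there? Judged by how far the bond changes have come at the transition state, 36% on average (under 40% early, over 60% late), the transition state is early; the per cent of the stretch says where it lies on the way, which is another measure. Which of the two new bonds has come further at the transition state, C5-N7 or O6-C1? At the transition state, O6-C1 and C5-N7 are about equally far along. The path runs in one stage. And over the stretch as a whole, do C5-N7 and O6-C1 change together or one after the other? Along the path C5-N7 and O6-C1 change together. Where does each of these two bonds reach the midpoint of its change? C5-N7 reaches half of its change at 61% of the stretch of the path in which the bonds change, and O6-C1 reaches half of its change at 63% of that stretch.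

The point at 52% of the stretch of the path in which the bonds change is not the path's end: its energy stands 39.4 kcal/mol above the minimum at the product end of the path. For the whole step you get a reaction energy of -22.8 kcal/mol in electronic energy between the minima at the two ends of the path at B3LYP-D3(BJ)/def2-SVP in the gas phase.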